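How far can somebody get on this step with nothing but the drawn structures to look at?

Let us begin with what the forecaster could see, and what it could not. It had the structures, the bonds that change, the level, the medium and the question. It had no number from the calculation.

Here is the step as drawn: `CO[B:3](OC)[C@@H:2]1[CH:6]=[CH:9][CH:1]=[C:7]1CC#N>>CO[B:3](OC)[C@:7]1(CC#N)[CH:2]=[CH:6][CH:9]=[CH:1]1`.

Read the left side of it. A five-membered ring carries the dimethoxyboryl group on C2, which also bears a hydrogen, and its neighbour C7 bears the cyanomethyl group. The ring has its double bonds between C6 and C9 and between C7 and C1. On the right side B3 stands on C7, which now carries both groups. B3-C2 breaks and B3-C7 forms. C2-C6 and C1-C9 each rise to a double bond, while C7-C1 and C9-C6 each drop to a single bond.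

As drawn, from left to right, this step is a [1,5]-sigmatropic shift of a boryl group around a cyclopentadiene ring.

The forecaster pictured the boron bridging C2 and C7 at the transition state. It reasoned that the empty orbital on boron would make the migration easy by accepting electron density from the ring as the old bond loosened. It reasoned that donation from the two methoxy oxygens would partly occupy that orbital and blunt this help. The forecaster concluded that the barrier should rest on the balance between these two effects. The forecaster reasoned that the cyanomethyl group would make C7 a quaternary carbon in the product, and it expected a central transition state. It argued that the cyano group would weakly lower the electron density at C7 through the methylene. The new bond should therefore form slightly less readily, and the forecaster expected B3-C7 to be a little longer than B3-C2 at the transition state. The forecaster assumed that a bridging boron would stand further from each carbon than in a normal single bond, and it judged both lengths from that.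

Let us turn to the calculation and take the bond that breaks. The path opens with B3-C2 at 1.61 Å at the reactant end of the path, and its crest has B3-C2 at 1.83 Å at the transition state. The forecast of 1.95 Å for B3-C2 is 0.12 Å longer than the calculated value and counts as a hit.

On the side of C7, the optimised structure has B3-C7 at 1.83 Å. The forecast of 1.99 Å for B3-C7 is 0.16 Å longer than the calculated value. Set side by side, B3-C7 at the transition state, 1.83 Å, and B3-C2, 1.83 Å, are about the same. The same bond closes the path with B3-C7 at 1.62 Å at the product end of the path.

What does it cost to reach that crest? The level is ωB97M-V/def2-TZVP//B3LYP-D3(BJ)/def2-SVP in the gas phase, the energies are given in electronic energy and a barrier is counted from the reactant at its lowest located minimum, unless something else is named. On that footing the calculation arrives at a barrier that comes to 21.2 kcal/mol in electronic energy above the reactant at its lowest located minimum at ωB97M-V/def2-TZVP//B3LYP-D3(BJ)/def2-SVP in the gas phase. The blind forecast of 22.0 kcal/mol for the barrier in electronic energy above the reactant at its lowest located minimum at ωB97M-V/def2-TZVP//B3LYP-D3(BJ)/def2-SVP in the gas phase lies 0.8 kcal/mol over the calculated value and counts as a hit.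

The product end brings a reaction energy of 3.3 kcal/mol in electronic energy between the reactant and the product, each at its lowest located minimum at ωB97M-V/def2-TZVP//B3LYP-D3(BJ)/def2-SVP in the gas phase. Between the two ends, the path runs in one stage.

One question remains, on the shape of the structure at the crest. The charges are IAO charges and the bond orders are of Wiberg's kind, in the IAO basis, at B3LYP-D3(BJ)/def2-SVP. Around the ring, the two bonds on their way to double bonds show C2-C6 with a bond order of 1.33 at the transition state and C1-C9 with a bond order of 1.47. The two on their way to single bonds show C7-C1 with a bond order of 1.28 and C9-C6 with a bond order of 1.43. The boron itself stands with B3-C7 with a bond order of 0.47 and B3-C2 with a bond order of 0.47. B3-C7 has made 54% of its change in bond order, and B3-C2 has made 48% of its change in bond order. The two forming and breaking bonds have made 51% of their change in bond order on average, with a synchronicity of 0.94 at the transition state. The blind forecast that the transition state would be central holds: this is a central transition state.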